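The structure under examination is `c1(Cl)c[c:8]([Cl:2])[c:7]([cH:1]c1)-[c:6]1[c:5]2c(N(c3c(cccc3Cl)Cl)C(=O)N[CH2:9]2)nc(N2CCN(C(C)C)CC2)[n:3]1`. Start at the isopropyl group, bonded to a nitrogen of the piperazine ring. The opposite piperazine nitrogen is bonded to the pyrimidine carbon that lies between the ring nitrogens, one of which is N3. The pyrimidine is fused through C5 and its neighbouring carbon to a urea ring, in which a methylene carbon carrying H9 is bonded to C5 and the nitrogen on the far side bears a dichlorophenyl ring. C6 lies between C5 and N3 and is bonded to C7 of another aryl ring, which holds a further chlorine opposite C7. What happens here is the passage of two linked aromatic rings through a common plane. Around C7-C6, C8 bears a chlorine, C1 bears a hydrogen, C5 belongs to a fused ring and N3 is bare. The source of the coordinates and energies is the neural network potential OrbMol v2. At the transition state C8 faces N3 and C1 faces C5. A second flat form, C8 beside C5, was left out.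

The forecaster studied the two flanks of the bond. The moving ring offered one bulky ortho group, the chlorine on C8, against only a hydrogen on C1, while the pyrimidine side was uneven, with a bare N3 on one flank and on the other C5, whose ring methylene acted like an ortho alkyl group. The forecaster judged this passage the cheaper of the two, as the chlorine avoided that methylene, yet saw it pay twice: the chlorine met the nitrogen lone pair, adding electrostatic repulsion to a modest contact, and H1 pressed against the methylene hydrogens much as in an ortho-methyl biaryl. Relief was expected from opening the angles at C6 and C7 and from some out-of-plane bending, with the fused ring unable to swing its methylene away. Conjugation in the flat form was judged too weak to offset these contacts. The forecaster therefore put the barrier above that of a simple chlorophenyl pyridine and well below that of a truly hindered biaryl. For the start, the forecaster pictured strongly twisted rings, held short of perpendicular by surviving conjugation and the open side at N3.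

How high is the barrier, and how far apart do the ring planes stand at the start? Barriers start from the first minimum, as gas-phase electronic energy. The turn meets a 14.3 kcal/mol barrier. One initial conformer lies behind the barrier. The guess for the barrier, 8.5 kcal/mol, lay 5.8 kcal/mol too low. The end minus the start is 0.3 kcal/mol, too little to call one the lower. The potential imitates ωB97M-V with def2-TZVPD.

The geometry follows the motion from one side of the transition state to the other. The torsion C8-C7-C6-C5 measures 175° in the transition structure. On the edge where C8 faces N3, the closest contact at the saddle point is Cl2···N3 at 2.80 Å. On the edge where C1 faces C5, the closest contact at the saddle point is H1···H9 at 1.81 Å. In the form it leaves C7-C6 is 1.49 Å, at the transition state 1.51 Å, in the form it reaches 1.49 Å. The angle C1-C7-C6 goes from 120° through 121° at the saddle point to 119°. The angle between the two ring planes goes from about 70° in the form it leaves to 4° at the saddle point and to about 70° in the form it reaches. The guess for the twist at the start, 62°, lay about 8° too narrow.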